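Start with what sits on the ring of `Fc1cccc([C@@H:6]2[CH:8]=[CH:9][CH2:4]2)c1`. C6 is the one ring carbon with a substituent: it bears a single hydrogen and an aryl group, a benzene ring with a fluorine meta to the point of attachment. With four different groups around it, C6 is a stereocentre, and the drawing gives it one definite hand. C4, the neighbour of C6 on one side, is a methylene carbon with two hydrogens and nothing else. C8, the neighbour of C6 on the other side, bears one hydrogen, and so does C9, which links C8 to C4. The reaction as drawn is `Fc1cccc([C@@H:6]2[CH:8]=[CH:9][CH2:4]2)c1>>Fc1cccc(/[CH:6]=[CH:8]/[CH:9]=[CH2:4])c1`. As drawn, from left to right, this step is an electrocyclic ring opening of a cyclobutene. The reactant is a four-membered carbon ring holding one double bond, and the product is its open-chain isomer, with every atom kept. The changes all lie among the four ring carbons. The ring bond C6-C4 breaks. C6-C8, a single bond in the reactant, rises to a double bond. C8-C9, the double bond of the ring, drops to a single bond. C9-C4 rises to a double bond. The benzene ring and its fluorine stay as drawn on both sides. What is new in the product is a diene, with its two double bonds, C6-C8 and C9-C4, joined through C8-C9. C6 now bears the aryl group and one hydrogen on a double bond, drawn trans to C9 across C6-C8, so the stereocentre is gone, and C4 is a methylene end. On geometries from B3LYP-D3(BJ)/def2-SVP throughout: electronic energies in the gas phase, with barriers from the reactant at its lowest located minimum. From B3LYP-D3(BJ)/def2-SVP to ωB97M-V/def2-TZVP this step's barrier goes from 27.6 kcal/mol to 31.6 kcal/mol: by +4.0 kcal/mol. Of its class 208 steps are computed alike: for them that move has a median of +3.4 kcal/mol, and eight of ten lie between +1.7 kcal/mol and +4.7 kcal/mol: this step lies inside that span. What to allow for on a next step of this class computed alike: 1.7 kcal/mol around the barrier at B3LYP-D3(BJ)/def2-SVP with the class's median added, as in eight of ten or more of these steps. For this step the sum is 31.0 kcal/mol and the barrier at ωB97M-V/def2-TZVP 31.6 kcal/mol: 0.6 kcal/mol apart, within the allowance.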